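`COC(=O)C[C:8]1=[C:4](Cl)[C:1](=[O:6])[C:9](=[O:5])[O:7]1>>COC(=O)C[C:8]([C:4](Cl)=[C:1]=[O:6])=[O:7].[C-:9]#[O+:5]`

`CC(C)[C:8]1=[C:4](Cl)[C:1](=[O:6])[C:9](=[O:5])[O:7]1>>CC(C)[C:8]([C:4](Cl)=[C:1]=[O:6])=[O:7].[C-:9]#[O+:5]`

Taken from left to right as drawn, the one reaction is a loss of carbon monoxide from a furan-2,3-dione to an alpha-oxoketene and so is the other.

The single change between the two structures is one group: the (methoxycarbonyl)methyl member carries a (methoxycarbonyl)methyl group, an ester on a methylene, and the isopropyl member carries an isopropyl group in that place. On the left-hand side of each reaction stands one molecule with a five-membered ring. The ring atoms are O7, C8, C4, C1 and C9; C4 bears the chlorine, C1 bears the carbonyl oxygen O6, C9 bears the carbonyl oxygen O5, and C8 is double-bonded to C4. On the right-hand side stand two molecules: an open-chain ketene and carbon monoxide. In both members, O7-C9 and C9-C1 are gone, and C9 and O5 make up the carbon monoxide, with a triple bond between them. O7-C8 rises to a double bond, and C8 is a ketone carbon on the right-hand side. C4-C8 drops to a single bond. C1-C4 rises to a double bond, and C4, C1 and O6 make up the ketene unit. The varied group sits directly on C8 on both sides, on an atom whose bonds change. On the left-hand side, C8 and O7 stand between the group and C9.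

Only the level changes; the reaction energies stay electronic and in the gas phase; the same structures, those optimised at B3LYP-D3(BJ)/def2-SVP, are used at both levels; which member has the lower, that is the more negative, reaction energy is said only for differences above 1.0 kcal/mol; both reaction energies are defined alike: the difference between the separate, relaxed molecules of the two sides, with the left-hand side subtracted.

At M06-2X/def2-TZVP, 18.1 kcal/mol is computed as the reaction energy of the (methoxycarbonyl)methyl member, 19.4 kcal/mol as that of the isopropyl member; the (methoxycarbonyl)methyl member's reaction energy is the lower of the two, by 1.3 kcal/mol.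

At ωB97M-V/def2-TZVP the reaction energy of the (methoxycarbonyl)methyl member is 17.7 kcal/mol and that of the isopropyl member 19.0 kcal/mol: the (methoxycarbonyl)methyl member is lower in reaction energy by 1.3 kcal/mol.

The isopropyl member's reaction energy less the (methoxycarbonyl)methyl member's equals the energy of an exchange on paper, in which the isopropyl member's reaction runs forwards and the (methoxycarbonyl)methyl member's backwards.

The (methoxycarbonyl)methyl member's reaction energy shifts by -0.4 kcal/mol between M06-2X/def2-TZVP and ωB97M-V/def2-TZVP; the isopropyl member's shifts by -0.4 kcal/mol: the difference stays at +1.3 kcal/mol, the same to the tenth.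

Within the class (345 counted pairs from 238 reactions), 0.2 kcal/mol is the median size of a difference's change, 0.6 kcal/mol that of a reaction energy's shift; in eight pairs out of ten the change is 0.7 kcal/mol or less; a lower member can be named at M06-2X/def2-TZVP in 197 pairs: at ωB97M-V/def2-TZVP the same member is lower in 184, the other in none, and the call is too close in 13; that count includes this pair.

For a pair of the class that was not counted, carry the difference at M06-2X/def2-TZVP over unchanged; eight times out of ten the difference at ωB97M-V/def2-TZVP lies within 0.7 kcal/mol of that; the ranking is kept in 184 of 197 ranked pairs; one reaction energy alone shifts by 0.6 kcal/mol in the median, at least double the 0.2 kcal/mol of a difference; agreement between the two settings is counted; the accuracy of either level is a separate matter.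

In this pair the difference is the same to the tenth at both settings, within the rule's 0.7 kcal/mol; and the (methoxycarbonyl)methyl member keeps the lower reaction energy from M06-2X/def2-TZVP to ωB97M-V/def2-TZVP.

How often such an estimate holds was counted on some computed cases of the class; for further cases it may hold less often.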